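I read the bonds off `NC[CH:4]=[O:9].C[C:6](C)([NH2:2])[CH3:7]>>C[C:6](C)=[NH:2].NC[CH:4]([OH:9])[CH3:7]`: C7-C4 forms, H2-O9 forms, C6-C7 breaks and N2-H2 breaks. C6-N2 rises to a double bond. C4-O9 drops to a single bond. So a methyl group passes from C6 to C4, and H2 passes from N2 to O9. That gives me the atoms to watch. At the saddle point they form a ring of six atoms: C4, O9, H2, N2, C6 and C7.

Now I fix the structures. The saddle point and the minima on both sides were optimised at B3LYP-D3(BJ)/def2-SVP in the gas phase. B3LYP/def2-SVP, M06-2X/def2-TZVP and ωB97M-V/def2-TZVP are single points on those same structures. I have three questions. What does each of these levels do to the barrier? How high is the barrier at each one? And what energy separates the two sides of the step at each level? I need one convention in place before any number: energies are given in electronic energy at B3LYP-D3(BJ)/def2-SVP in the gas phase, unless something else is named, and a barrier is counted from the separated molecules.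

I take the shifts one level at a time, and I start with the level whose name stands closest to the geometry's own. Going from B3LYP-D3(BJ)/def2-SVP to B3LYP/def2-SVP//B3LYP-D3(BJ)/def2-SVP, in electronic energy in the gas phase, raises the barrier, counted from the separated molecules, by 7.5 kcal/mol. I keep the structures and change the name of the level again. Going from B3LYP-D3(BJ)/def2-SVP to M06-2X/def2-TZVP//B3LYP-D3(BJ)/def2-SVP, in electronic energy in the gas phase, raises the barrier, counted from the separated molecules, by 9.9 kcal/mol. One level remains on my list. Going from B3LYP-D3(BJ)/def2-SVP to ωB97M-V/def2-TZVP//B3LYP-D3(BJ)/def2-SVP, in electronic energy in the gas phase, raises the barrier, counted from the separated molecules, by 10.6 kcal/mol.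

With the shifts written down, I turn to the barriers themselves, in the same order of levels. Keeping the structures of the saddle point and of the minima on both sides as B3LYP-D3(BJ)/def2-SVP gave them, the barrier in electronic energy above the separated molecules in the gas phase is 57.1 kcal/mol at B3LYP-D3(BJ)/def2-SVP, 64.6 kcal/mol at B3LYP/def2-SVP, 67.1 kcal/mol at M06-2X/def2-TZVP and 67.8 kcal/mol at ωB97M-V/def2-TZVP.

My last question concerns the two ends of the step, with no saddle point involved. I begin again with the geometry's own level, and the calculation gives a reaction energy in electronic energy between the separate, relaxed molecules of the two sides at B3LYP-D3(BJ)/def2-SVP in the gas phase that comes to 0.5 kcal/mol. Next on my list stands a reaction energy in electronic energy between the separate, relaxed molecules of the two sides at B3LYP/def2-SVP//B3LYP-D3(BJ)/def2-SVP in the gas phase that comes to -0.5 kcal/mol. Then I write down a reaction energy in electronic energy between the separate, relaxed molecules of the two sides at M06-2X/def2-TZVP//B3LYP-D3(BJ)/def2-SVP in the gas phase that comes to -0.6 kcal/mol. I close the list with a reaction energy in electronic energy between the separate, relaxed molecules of the two sides at ωB97M-V/def2-TZVP//B3LYP-D3(BJ)/def2-SVP in the gas phase that comes to 0.3 kcal/mol.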